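Notes to self on the ring closure of `C[C:4](=[CH2:7])/[C:8](O)=[C:1](\C)N` to `C[C:4]1=[C:8](O)[C:1](C)(N)[CH2:7]1`. C1-C7 is the one new bond that forms. Nothing breaks outright. Along the carbon chain, C8-C1 drops to a single bond, C8-C4 rises to a double bond, and C4-C7 drops to a single bond. Reading the labels: C7 is the methylene end, C4 carries a methyl group, C8 carries the hydroxyl group, and C1 carries both a methyl group and the amino group. C7 and C1 are the two ends of the chain C7, C4, C8, C1, so joining them closes a small carbocycle, and the product keeps one double bond inside it, between C4 and C8. At the saddle point the reacting atoms form a ring of four atoms. The geometries of that saddle point and of the minima on both sides come from B3LYP-D3(BJ)/def2-SVP; every further level is a single point on those structures.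

Questions to carry forward. How high is the climb to this saddle point at the geometry's own level? What do the two other levels make of the same climb? How does the product end sit against the reactant end at each level? By how much does the barrier move when the level changes?

Convention before any energy: barriers are counted from the minimum at the reactant end of the path; unless something else is named they are given in electronic energy, in the gas phase, at B3LYP-D3(BJ)/def2-SVP.

Barriers, taking the levels in turn: with the saddle point and the minima on both sides kept as optimised at B3LYP-D3(BJ)/def2-SVP, the barrier in electronic energy above the minimum at the reactant end of the path in the gas phase comes to 36.5 kcal/mol at B3LYP-D3(BJ)/def2-SVP, 38.5 kcal/mol at M06-2X/def2-TZVP and 37.7 kcal/mol at ωB97M-V/def2-TZVP.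

Now the reaction energies, same order of levels. The geometry's own level yields a reaction energy in electronic energy between the minima at the two ends of the path at B3LYP-D3(BJ)/def2-SVP in the gas phase that comes to 8.7 kcal/mol. Next in line stands a reaction energy in electronic energy between the minima at the two ends of the path at M06-2X/def2-TZVP//B3LYP-D3(BJ)/def2-SVP in the gas phase that comes to 6.3 kcal/mol. The third entry is a reaction energy in electronic energy between the minima at the two ends of the path at ωB97M-V/def2-TZVP//B3LYP-D3(BJ)/def2-SVP in the gas phase that comes to 4.8 kcal/mol.

Then the shifts of the barrier against the geometry's own level. For the second level, in electronic energy in the gas phase, the change from B3LYP-D3(BJ)/def2-SVP to M06-2X/def2-TZVP//B3LYP-D3(BJ)/def2-SVP raises the barrier, counted from the minimum at the reactant end of the path, by 2.0 kcal/mol. For the third level, in electronic energy in the gas phase, the change from B3LYP-D3(BJ)/def2-SVP to ωB97M-V/def2-TZVP//B3LYP-D3(BJ)/def2-SVP raises the barrier, counted from the minimum at the reactant end of the path, by 1.2 kcal/mol.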